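How does this step run from atom to atom, and how much does its barrier depend on the kind of calculation behind it?

Let us read the groups off the drawing of the step: `C[C:3](=[O:9])[C@@H:2](c1ccncc1)[SiH:1](C)C>>C/[C:3]([O:9][SiH:1](C)C)=[CH:2]/c1ccncc1`. As drawn, from left to right, this step is a 1,3-shift of a silyl group from carbon to oxygen.

The reactant is a ketone with a silicon atom on the carbon next to its carbonyl group. Take the atoms one at a time. C3 is the carbonyl carbon: it carries a methyl group, a double bond to O9 and a single bond to C2. C2 is the neighbouring carbon, and it bears four different substituents: C3, Si1, a hydrogen and a pyridine ring, attached at the ring position opposite the ring nitrogen. As drawn, C2 is a stereocentre, and the reactant has its configuration specified. Si1 bears a hydrogen and two methyl groups besides its bond to C2, and these three substituents stay on silicon through the step. O9 has C3 as its one neighbour. Si1 and O9 share no bond in the reactant; they stand at the two ends of the chain Si1, C2, C3, O9.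

Now the changes. The Si1-C2 bond breaks and the Si1-O9 bond forms. C3-O9 drops to a single bond, and C2-C3 rises to a double bond. In the product, O9 links C3 to silicon, and C2 bears the hydrogen and the pyridine ring on its new double bond to C3, with the stereocentre at C2 gone.

Both barriers are electronic energies in the gas phase, counted from the reactant at its lowest located minimum, on geometries from B3LYP-D3(BJ)/def2-SVP. -0.7 kcal/mol: by so much this step's barrier moves from M06-2X/def2-TZVP, 31.7 kcal/mol, to ωB97M-V/def2-TZVP, 31.0 kcal/mol. The class's own record, 118 steps computed alike: a median move of -0.6 kcal/mol, eight of ten from -0.9 kcal/mol to -0.4 kcal/mol: this step lies inside that span. The barrier at M06-2X/def2-TZVP with the class's median added came within 0.3 kcal/mol of the barrier at ωB97M-V/def2-TZVP in eight of ten or more of these steps: allow for as much on a next step of the class. For this step too the sum came within the allowance: 31.1 kcal/mol, 0.1 kcal/mol from its barrier at ωB97M-V/def2-TZVP; taken as it is, the barrier at M06-2X/def2-TZVP misses that at ωB97M-V/def2-TZVP by 0.7 kcal/mol; this step is itself among the 118 steps counted.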